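A: Take the first structure as drawn. `[H]/N=[CH:4]/C` is an imine. Carbon C4 is double-bonded to a nitrogen that bears one hydrogen, and C4 also bears a methyl group and the hydrogen H4. With labels it is written `[H]/N=[CH:4]/C`.
B: And its partner?
A: `NC=O`, with labels `[O:9]=[CH:1][NH2:2]`. C1 is double-bonded to O9, single-bonded to the amino nitrogen N2, and carries one hydrogen. Two molecules, each drawn on its own.
B: A word on the labels is due here. One atom, one label, from the first structure to the last: that is our bookkeeping. Among like atoms of a molecule the calculations do not say which one carries a label on. From the first structure to the last, by the labels: H4-C1 and C4-N2 are there at the end and were not at the start; C4-H4 and C1-N2 were there at the start and are not at the end; C4-O9 forms and breaks again on the way.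
A: That leaves questions. Which atoms meet in each step? What molecule stands between the two steps? How high does each saddle point lie?
B: Begin with the two reactants, then.
A: In step 1 H4-C1 and C4-O9 form and C4-H4 breaks. Set the drawings side by side. In the reactants H4 sits on C4, and O9 is bonded to C1 alone. In the product the former H4 sits on C1, and O9 bridges C4 and C1.
B: What molecule is that?
A: `[H]/N=C(/C)OCN`, with labels `[H]/N=[C:4](/C)[O:9][CH2:1][NH2:2]`. C4 keeps its double bond to nitrogen and its methyl group, and it bears O9 in the place that H4 held. C1 is now a methylene carbon with two hydrogens, bonded to O9 on one side and to N2 on the other. C1-O9 drops to a single bond. Two molecules have become one.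
B: Does anything else change its neighbours?
A: As drawn, the rest is bonded as in the reactants: the methyl group, the imine nitrogen with its hydrogen, the amino group on C1.
B: And the shape at the saddle point?
A: The reacting atoms C4, H4, C1 and O9 form a ring of four atoms there.
B: Then the energies. By what convention?
A: It has to be said in full. What is given here are electronic energies, without zero-point or thermal corrections, at B3LYP-D3/TZVP in the gas phase, and a barrier counts from the side before its step, each molecule optimised on its own. The energies are the RGD1 data set's own, at B3LYP-D3/TZVP; the set tied each saddle point to its reaction by a trained classifier and reports no path followed from any of them at a DFT level; bond orders and charges are ours, at B3LYP-D3(BJ)/def2-SVP on its geometries.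
B: How high is the barrier?
A: The computed result is a barrier of 69.0 kcal/mol for step 1. Beside it stands a reaction energy of -5.3 kcal/mol for step 1. For the way back the calculation finds a reverse barrier of 74.3 kcal/mol for step 1.
B: What do the three changing distances look like in that four-membered ring?
A: The optimised structure has lengths of 1.44 Å for H4-C1 and 1.79 Å for C4-O9 and 1.38 Å for C4-H4 at the saddle point of step 1.
B: Lengths of unlike bonds are awkward to set against each other. Are there bond orders?
A: The charges are IAO charges and the bond orders are of Wiberg's kind, in the IAO basis, at B3LYP-D3(BJ)/def2-SVP on the data set's geometries. In that measure there is an H4-C1 bond order of 0.39 at the saddle point of step 1, a C4-O9 bond order of 0.46 and a C4-H4 bond order of 0.42. The bond drawn double in the amide shows a C1-O9 bond order of 1.17.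
B: On to the second step. What does `[H]/N=[C:4](/C)[O:9][CH2:1][NH2:2]` offer?
A: Read its backbone. C4, O9, C1 and N2 stand in a row, each bonded to the next. In step 2 C4-N2 forms and C4-O9 and C1-N2 break. At the saddle point those four atoms form a ring of four atoms.
B: What comes of it?
A: Two molecules. One is `C=O`, labelled `[CH2:1]=[O:9]`: C1 with its two hydrogens and O9. C1-O9 rises to a double bond. Its companion is `[H]/N=C(/C)N`, labelled `[H]/N=[C:4](/C)[NH2:2]`. There C4 bears the amino nitrogen N2, beside the methyl group and the double bond to nitrogen; in the reactant that place on C4 held O9.
B: So the amino group has changed its carbon, as the drawings of this step show. How high is this barrier?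
A: For this step the calculation gives a barrier of 58.7 kcal/mol for step 2. Its two sides give a reaction energy of 17.1 kcal/mol for step 2. The way back has a reverse barrier of 41.7 kcal/mol for step 2.
B: And the ring at this saddle point, in distances?
A: It has lengths of 1.74 Å for C4-N2 and 1.95 Å for C4-O9 and 1.53 Å for C1-N2 at the saddle point of step 2.
B: Which bond orders go with those?
A: The three bonds that form or break show a C4-N2 bond order of 0.60, a C4-O9 bond order of 0.35 and a C1-N2 bond order of 0.86. The carbon-oxygen bond of the aldehyde to be shows a C1-O9 bond order of 1.15.
B: Both steps are told. Now the whole.
A: A caution comes before any such number. This chain is our joining of separate entries of the data set: one entry's product is the next entry's reactant, and its energies in the two entries agree within 0.05 kcal/mol. Whether a molecule would take this road is not something that the numbers say.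
B: The far side of the profile.
A: This chain ends 11.8 kcal/mol above the starting molecules.
B: The two barriers side by side.
A: The largest barrier, 69.0 kcal/mol, is step 1's, and no rise to a later saddle point is larger: judged by electronic energy, step 1 is the slowest step of this chain.
B: The second saddle point on the common scale.
A: Step 2's barrier, 58.7 kcal/mol, is counted from the product of step 1, which lies 5.3 kcal/mol below the starting molecules: so the saddle point of step 2 lies 53.4 kcal/mol above the starting molecules.
B: And the top of the profile.
A: No point of this chain lies higher than the saddle point of step 1, 69.0 kcal/mol above the starting molecules.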